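`CC[C:5](CC)([CH2:2]C(F)(F)F)[S@:7](C)=[O:3]`

A: Start from `CC[C:5](CC(F)(F)F)([CH2:9]C)[S@@:7](C)=[O:3]>>CC/[C:5](CC(F)(F)F)=[CH:9]/C.C[S:7][OH:3]`. Three bonds are drawn as changing: H9-O3 forms, H9-C9 breaks and C5-S7 breaks, all in the same step. C9-C5 rises to a double bond, and S7-O3 drops to a single bond. That is path 1.

B: Which other hydrogens can go to O3 in this way?

A: Two routes remain. In `CC[C:5](CC(F)(F)F)([CH2:9]C)[S@:7](C)=[O:3]>>CC/[C:5](CC(F)(F)F)=[CH:9]\C.C[S:7][OH:3]` the labels are those of path 1: H9-O3 forms, H9-C9 and C5-S7 break. Both remaining routes are drawn from the mirror image of the sulfoxide in path 1, but either enantiomer can take any of the paths. Path 2 differs in its alkene. It ends in `C/C=C(\CC)CC(F)(F)F`, where path 1 ends in `C/C=C(/CC)CC(F)(F)F`, and the two differ in the arrangement around the double bond.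

B: And the other carbon next to C5?

A: That is C2, the methylene carbon that carries the trifluoromethyl group, where C9 belongs to an ethyl group. Path 3 is `CC[C:5](CC)([CH2:2]C(F)(F)F)[S@:7](C)=[O:3]>>CC[C:5](CC)=[CH:2]C(F)(F)F.C[S:7][OH:3]`. H2-O3 forms, H2-C2 breaks, C5-S7 breaks, C2-C5 rises to a double bond, and S7-O3 drops to a single bond. The alkene here is `CC[C:5](=[CH:2]C(F)(F)F)CC`, with two ethyl groups on C5. Each of the three paths also gives `C[S:7][OH:3]`, in which S7 keeps its methyl group and O3 carries the hydrogen.

B: Three paths, then, with the same kinds of bond on each. I have three questions. How far has each bond come at its transition state, what barrier does each path have, and in what do the transition states differ?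

A: One term needs fixing for the bonds: by bond order is meant the Wiberg bond order in the IAO basis, by charge the IAO charge, at B3LYP-D3(BJ)/def2-SVP. Take path 1 now: H9-O3 has made 46% of its change in bond order at the transition state of path 1, H9-C9 has made 48% of its change in bond order and C5-S7 has made 56% of its change in bond order.

B: How do the two bonds to the moving hydrogen compare there?

A: In the calculation, H9-C9 and H9-O3 are about equally far along at the transition state of path 1.

B: Path 2 has the same labels. What does its saddle point look like?

A: Here H9-O3 has made 45% of its change in bond order at the transition state of path 2, H9-C9 has made 48% of its change in bond order and C5-S7 has made 56% of its change in bond order. For the moving hydrogen, at the transition state of path 2, H9-C9 and H9-O3 are about equally far along.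

B: And path 3, with H2 on the move?

A: On that path H2-O3 has made 48% of its change in bond order at the transition state of path 3, H2-C2 has made 48% of its change in bond order and C5-S7 has made 51% of its change in bond order. Read as a set of three, at the transition state of path 3, H2-O3, H2-C2 and C5-S7 are about equally far along.

B: Where does the saddle point stand along each path?

A: The transition state is central in all three paths.

B: Then the barriers. How high are they?

A: Energies are given in electronic energy at ωB97M-V/def2-TZVP//B3LYP-D3(BJ)/def2-SVP in the gas phase and a barrier is counted from the reactant at its lowest located minimum, unless something else is named. Path 1 has a barrier on path 1 of 33.0 kcal/mol in electronic energy above the reactant at its lowest located minimum at ωB97M-V/def2-TZVP//B3LYP-D3(BJ)/def2-SVP in the gas phase. Path 2 has a barrier on path 2 of 32.2 kcal/mol in electronic energy above the reactant at its lowest located minimum at ωB97M-V/def2-TZVP//B3LYP-D3(BJ)/def2-SVP in the gas phase. Path 3 shows a barrier on path 3 of 31.2 kcal/mol in electronic energy above the reactant at its lowest located minimum at ωB97M-V/def2-TZVP//B3LYP-D3(BJ)/def2-SVP in the gas phase.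

B: How do they stand against each other, pair by pair?

A: The barrier in electronic energy above the reactant at its lowest located minimum at ωB97M-V/def2-TZVP//B3LYP-D3(BJ)/def2-SVP in the gas phase of path 2 and that of path 3 lie 1.0 kcal/mol apart, which counts as about the same. Path 3 and path 2 lie too close to name a winner. For the two paths that share H9, the barrier in electronic energy above the reactant at its lowest located minimum at ωB97M-V/def2-TZVP//B3LYP-D3(BJ)/def2-SVP in the gas phase on path 2, 32.2 kcal/mol, and that on path 1, 33.0 kcal/mol, are about the same. The remaining pair is path 3 and path 1: going from path 3 to path 1 raises the barrier in electronic energy above the reactant at its lowest located minimum at ωB97M-V/def2-TZVP//B3LYP-D3(BJ)/def2-SVP in the gas phase by 1.8 kcal/mol, from 31.2 kcal/mol to 33.0 kcal/mol.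

B: In what do the transition states differ? Start with C5, the carbon that holds S7.

A: In rising order of the charge on C5 at the transition state: path 1, 0.05 e, and path 2, 0.05 e, about the same; path 3, 0.08 e.

B: And the carbon that gives up its hydrogen?

A: Path 3 has C2 with a charge of -0.35 e at the transition state of path 3. Path 2 has C9 with a charge of -0.27 e at the transition state of path 2. Path 1 has C9 with a charge of -0.27 e at the transition state of path 1.

B: What remains is the energy between the two sides of each reaction.

A: The calculation ranks them: in rising order of the reaction energy in electronic energy between the separate, relaxed molecules of the two sides at ωB97M-V/def2-TZVP//B3LYP-D3(BJ)/def2-SVP in the gas phase: path 1, 12.7 kcal/mol, and path 2, 13.1 kcal/mol, about the same; path 3, 15.7 kcal/mol.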